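I begin at the reactant end of the path, before any bond has started to change. The reaction as drawn is `C#[C:4][CH2:9][C:5]#[C:2][NH2:6]>>C#[C:4][C:5]([C-:2]=[NH2+:6])=[CH2:9]`. I read the left side and take it atom by atom. C9 is a methylene carbon, and it stands between C4 and C5. C4 belongs to a terminal alkyne. C5 is triple-bonded to C2, and C2 carries the amino nitrogen N6. Now the right side. C4 is bonded to C5. C9 is a terminal methylene carbon, double-bonded to C5. C2 bears a formal negative charge and N6 a formal positive charge. That settles the list of changes, and I write it down. C5-C4 is a new bond. C9-C4 breaks. C9-C5 rises to a double bond. C2-C5 drops to a single bond. N6-C2 rises to a double bond. So C4 moves from C9 to C5: one bond forms and one breaks. The transition state holds three of the labelled atoms in a ring, with a changing bond outside it. I commit to watching the forming and the breaking bond.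

To follow them I need a convention for the numbers. Energies are given in electronic energy at B3LYP-D3(BJ)/def2-SVP in the gas phase, unless something else is named, and a barrier is counted from the minimum at the reactant end of the path. For the bonds, the charges are IAO charges and the bond orders are of Wiberg's kind, in the IAO basis.

I take C5-C4 and C9-C4 and look at them at a point of the path. At 25% of the stretch of the path in which the bonds change the electronic energy at B3LYP-D3(BJ)/def2-SVP in the gas phase is 53.1 kcal/mol above the minimum at the reactant end of the path, with C5-C4 at 1.82 Å (bond order 0.30), C9-C4 at 1.47 Å (0.96).

Do these two bonds change together or one after the other? Along the path C5-C4 changes before C9-C4. Where does each of them reach its midpoint? C5-C4 is half changed at 40% of the stretch of the path in which the bonds change, and C9-C4 is half changed at 67% of that stretch. I note the overall form of the profile: the path has a single stage.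

Where does the transition state lie? The transition state lies at 61% of the stretch of the path in which the bonds change. And how high is it? The calculation gives a 68.8 kcal/mol barrier in electronic energy above the minimum at the reactant end of the path at B3LYP-D3(BJ)/def2-SVP in the gas phase. Beside it stands a 76.0 kcal/mol barrier in electronic energy above the minimum at the reactant end of the path at ωB97M-V/def2-TZVP//B3LYP-D3(BJ)/def2-SVP in the gas phase.

How far have C5-C4 and C9-C4 come at that saddle point? The two forming and breaking bonds have made 60% of their change in bond order at the transition state, on average: by that measure (under 40% early, over 60% late) it is central; where it lies on the way, in per cent of the stretch, is another measure.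

Then I turn to C9-C4 on the other side of the transition state, and I keep C5-C4 in view. At 73% of the stretch of the path in which the bonds change the electronic energy at B3LYP-D3(BJ)/def2-SVP in the gas phase is 66.1 kcal/mol above the minimum at the reactant end of the path, with C5-C4 at 1.47 Å (bond order 0.97), C9-C4 at 1.80 Å (0.41). The point at 73% of that stretch is not the path's end: its energy stands 56.7 kcal/mol above the minimum at the product end of the path. The reaction has a reaction energy in electronic energy between the minima at the two ends of the path at B3LYP-D3(BJ)/def2-SVP in the gas phase that comes to 9.4 kcal/mol.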